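Notes to self on the enamine plus formamide ring closure. Start with what is drawn. In `C/[CH:8]=[CH:5]/N` the alkene carbon C8 carries a methyl group and its neighbour C5 carries an amino group. In `N[CH:2]=[O:9]` the carbonyl carbon C2 carries an amino group and is doubly bonded to O9. The product `C[C@H:8]1[O:9][C@@H:2](N)[C@@H:5]1N` is a saturated ring of three carbons and one oxygen, with the methyl group on C8 and one amino group each on C2 and C5.

Bookkeeping from the drawings: C5-C2 forms and C8-O9 forms. C5-C8 drops to a single bond, and C2-O9 drops to a single bond as well. At the saddle point the reacting atoms C5, C8, O9 and C2 make up a ring of four atoms.

The saddle point and the minima on both sides were optimised at B3LYP-D3(BJ)/def2-SVP; every other level named below is a single point on those geometries. Convention for everything below: the level is B3LYP-D3(BJ)/def2-SVP in the gas phase and the energies are given in electronic energy, unless something else is named; a barrier is counted from the separated molecules.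

Questions to carry along. How high is the barrier at the geometry's own level? What does each of the other levels give for the same saddle point? By how much does each number differ from the one at the geometry's own level?

Barriers come before anything else: with the saddle point and the minima on both sides kept as optimised at B3LYP-D3(BJ)/def2-SVP, the barrier in electronic energy above the separated molecules in the gas phase comes to 61.7 kcal/mol at B3LYP-D3(BJ)/def2-SVP, 66.7 kcal/mol at B3LYP/def2-SVP, 63.8 kcal/mol at M06-2X/def2-TZVP and 62.4 kcal/mol at ωB97M-V/def2-TZVP.

Now the shifts against the geometry's own level, levels in the same order. For the level without the dispersion term in its name, going from B3LYP-D3(BJ)/def2-SVP to B3LYP/def2-SVP//B3LYP-D3(BJ)/def2-SVP, in electronic energy in the gas phase, raises the barrier, counted from the separated molecules, by 5.0 kcal/mol. Next level on the list: going from B3LYP-D3(BJ)/def2-SVP to M06-2X/def2-TZVP//B3LYP-D3(BJ)/def2-SVP, in electronic energy in the gas phase, raises the barrier, counted from the separated molecules, by 2.1 kcal/mol. For the remaining level, going from B3LYP-D3(BJ)/def2-SVP to ωB97M-V/def2-TZVP//B3LYP-D3(BJ)/def2-SVP, in electronic energy in the gas phase, moves the barrier, counted from the separated molecules, by 0.7 kcal/mol, which counts as about the same.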